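`CO[C:3]([CH:7]=[CH2:2])=[CH2:9].COC(=O)[C:1]#[C:6]C(F)(F)F`

Reading the drawing first. On the diene, C3 carries the methoxy group and is bonded to C7 and to the methylene end C9; C7 is also bonded to the other methylene end, C2. On the alkyne, C1 carries the ester group and C6 the trifluoromethyl group. The whole step: `CO[C:3]([CH:7]=[CH2:2])=[CH2:9].COC(=O)[C:1]#[C:6]C(F)(F)F>>COC(=O)[C:1]1=[C:6](C(F)(F)F)[CH2:2][CH:7]=[C:3](OC)[CH2:9]1`. C2-C6 forms and C9-C1 forms, so a ring of six atoms closes. In the same step C7-C3 rises to a double bond, C2-C7 drops to a single bond, C3-C9 drops to a single bond, and the triple bond C6-C1 ends up as a double bond carrying both groups. The step drawn here, read from left to right, is a Diels-Alder reaction with an alkyne as the dienophile. Turning an acyl group about its bond to the alkyne carbon can give more than one saddle point, and only one of them is given here, so its barrier is not shown to be the lowest; in a check of twelve reactions of ester and ketone alkynes (b3lyp-d3bj with def2-svp, three starts each, one group turned) two or three were found, the next about as high as the lowest on ten.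

What should the barrier look like from the structures alone? The forecaster reasoned that the methoxy group would make the diene electron-rich. It reasoned that the ester and the trifluoromethyl group would leave both alkyne carbons electron-poor. Bending the linear alkyne should make it less reactive than an alkene, but the two groups on it should narrow the frontier-orbital gap considerably. The forecaster concluded that the barrier would lie below that of unactivated partners and above that of the most polarized pairs. For the far end of the path it expected a strongly exothermic reaction. It reasoned that the alkyne should release more than an alkene would, since a weak second pi bond would be consumed and the product double bonds would be well substituted and conjugated, though in fact they are not conjugated with each other, only with the ester or methoxy group that each carries.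

One convention for all energies below: unless something else is named, an energy here is an electronic energy at ωB97M-V/def2-TZVP on geometries from B3LYP-D3(BJ)/def2-SVP in the gas phase and a barrier is counted from the separated molecules. The calculation gives a barrier of 14.3 kcal/mol in electronic energy above the separated molecules at ωB97M-V/def2-TZVP//B3LYP-D3(BJ)/def2-SVP in the gas phase. The blind forecast of 19.0 kcal/mol for the barrier in electronic energy above the separated molecules at ωB97M-V/def2-TZVP//B3LYP-D3(BJ)/def2-SVP in the gas phase turned out 4.7 kcal/mol too high.

From where is that counted? The separated molecules are one zero. The two partners also form a complex, the minimum at the reactant end of the path, and that second zero carries a barrier of 17.9 kcal/mol in electronic energy above the complex of the two partners at ωB97M-V/def2-TZVP//B3LYP-D3(BJ)/def2-SVP in the gas phase. The two zeros can also be compared at the level of the geometries. Counted from the complex of the two partners the barrier in electronic energy at B3LYP-D3(BJ)/def2-SVP in the gas phase is 5.8 kcal/mol higher than counted from the separated molecules. Keep basis-set superposition in mind: with a double-zeta basis, partners that sit close use each other's basis functions, so the complex and the saddle point both come out a few kcal/mol too low relative to the separated molecules.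

Now hold the structures fixed and vary the level of theory. One set of structures, the saddle point and the minima on both sides as optimised at B3LYP-D3(BJ)/def2-SVP, gives a barrier in electronic energy above the separated molecules in the gas phase of 7.7 kcal/mol at B3LYP-D3(BJ)/def2-SVP, 11.2 kcal/mol at B3LYP-D3(BJ)/def2-TZVP, 14.2 kcal/mol at M06-2X/def2-TZVP, 9.1 kcal/mol at PBE0-D3(BJ)/def2-TZVP and 14.3 kcal/mol at ωB97M-V/def2-TZVP. The shifts against the geometry's own level come next. Same functional first: with B3LYP-D3(BJ)/def2-SVP as the reference, B3LYP-D3(BJ)/def2-TZVP//B3LYP-D3(BJ)/def2-SVP gives a barrier, counted from the separated molecules, that is 3.5 kcal/mol higher, in electronic energy in the gas phase. Then a different functional: with B3LYP-D3(BJ)/def2-SVP as the reference, M06-2X/def2-TZVP//B3LYP-D3(BJ)/def2-SVP gives a barrier, counted from the separated molecules, that is 6.5 kcal/mol higher, in electronic energy in the gas phase. And another: with B3LYP-D3(BJ)/def2-SVP as the reference, PBE0-D3(BJ)/def2-TZVP//B3LYP-D3(BJ)/def2-SVP gives a barrier, counted from the separated molecules, that is 1.4 kcal/mol higher, in electronic energy in the gas phase.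

Last, where the step leads. The path ends at a reaction energy of -65.3 kcal/mol in electronic energy between the minima at the two ends of the path at ωB97M-V/def2-TZVP//B3LYP-D3(BJ)/def2-SVP in the gas phase. The same path also shows a reaction energy of -64.7 kcal/mol in electronic energy between the minima at the two ends of the path at B3LYP-D3(BJ)/def2-SVP in the gas phase. The separate molecules give a reaction energy of -73.1 kcal/mol in electronic energy between the separate, relaxed molecules of the two sides at ωB97M-V/def2-TZVP//B3LYP-D3(BJ)/def2-SVP in the gas phase. The blind forecast of -46.0 kcal/mol for the reaction energy in electronic energy between the separate, relaxed molecules of the two sides at ωB97M-V/def2-TZVP//B3LYP-D3(BJ)/def2-SVP in the gas phase turned out 27.1 kcal/mol too high.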